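`C[CH:9](C)/[C:4](O)=[N:3]\[C-:8]=[NH2+]`

Nothing about this hydrogen shift is taken on trust here; each claim waits for its number.

Begin with the ring of atoms in which the bonds change. It has five members: H9, C9, C4, N3 and C8. In the reactant `C[CH:9](C)/[C:4](O)=[N:3]\[C-:8]=[NH2+]` the hydrogen H9 sits on C9, the carbon that also carries two methyl groups. C9 is joined to C4, which bears the hydroxyl group and is drawn with a double bond to N3. N3 is joined to C8, the carbon with the formal negative charge, and C8 is drawn with a double bond to the positively charged amino nitrogen. In the product `C[C:9](C)=[C:4](O)/[N:3]=[CH:8]/N` the same hydrogen is found on C8, and both formal charges are gone.

What has to happen can be read from the two drawings. C9-H9 breaks. C8-H9 forms. C4-C9 rises to a double bond, C4-N3 drops to a single bond, C8-N3 rises to a double bond, and the bond from C8 to the amino nitrogen drops to a single bond. The hydrogen goes from one end of a chain of four heavy atoms to the other, and the chain with the hydrogen closes the ring of five.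

Drawings give no answer to three questions. Where do the atoms stand at the two ends of the stretch in which the bonds change? Do the breaking and the forming bond to hydrogen change together or one after the other? How high is the barrier, and where on the path is its top?

Two conventions have to be fixed, or the numbers cannot be read. For the energies, the level is B3LYP-D3(BJ)/def2-SVP in the gas phase and the energies are given in electronic energy, unless something else is named; a barrier is counted from the minimum at the reactant end of the path. For the bonds, bond orders are Wiberg bond orders in the IAO basis.

Now the reactant end of the stretch. The thing to look at there is the distance from H9 to each of its two carbon partners, together with the energy already paid. The calculation gives that at 2% of the stretch of the path in which the bonds change the electronic energy at B3LYP-D3(BJ)/def2-SVP in the gas phase is 4.4 kcal/mol above the minimum at the reactant end of the path, with C8-H9 at 2.19 Å (bond order 0.05), C9-H9 at 1.12 Å (0.86).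

The next thing to know is the location of the top. According to the calculation, the transition state lies at 70% of the stretch of the path in which the bonds change. A sceptic then asks whether one of the two bonds to hydrogen has run on alone by then. The calculation finds that at the transition state, C9-H9 and C8-H9 are about equally far along.

What does the molecule look like once the hydrogen has crossed? The same two distances and bond orders are the ones to inspect at the product end of the stretch. The calculation gives that at 98% of the stretch of the path in which the bonds change the electronic energy at B3LYP-D3(BJ)/def2-SVP in the gas phase is 2.5 kcal/mol above the minimum at the reactant end of the path, with C8-H9 at 1.11 Å (bond order 0.86), C9-H9 at 2.06 Å (0.05).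

How high, then, is the top itself? The calculation gives a barrier of 19.7 kcal/mol in electronic energy above the minimum at the reactant end of the path at B3LYP-D3(BJ)/def2-SVP in the gas phase. One functional is one witness, and a second can be heard on the same geometries: the calculation gives a barrier of 22.2 kcal/mol in electronic energy above the minimum at the reactant end of the path at ωB97M-V/def2-TZVP//B3LYP-D3(BJ)/def2-SVP in the gas phase.

That leaves the question of order over the whole course of the shift. The calculation finds that along the path C9-H9 and C8-H9 change together.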